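Read from the structures, the nitrile oxide `CC(=O)[C:3]#[N+:2][O-:1]` carries an acetyl group on C3: the carbonyl carbon of that group is bonded directly to the reacting carbon, and its other substituent is a methyl group. Apart from that group, C3 has only its triple bond to N2. N2 bears a positive formal charge, and O1, the terminal atom of the chain C3, N2, O1, bears a negative one. The partner `CN(C)C(=O)[C:6]#[N:4]` carries a dimethylamide group on C6, again attached through its carbonyl carbon, and the amide nitrogen bears the two methyl groups. C6 is triple-bonded to N4, a terminal nitrogen with no substituent. Each reacting carbon thus bears one carbonyl group, a ketone carbonyl on C3 and an amide carbonyl on C6.

The reaction as drawn is `CC(=O)[C:3]#[N+:2][O-:1].CN(C)C(=O)[C:6]#[N:4]>>CC(=O)[c:3]1[n:2][o:1][c:6](C(=O)N(C)C)[n:4]1`.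

As drawn, from left to right, this step is a 1,3-dipolar cycloaddition of a nitrile oxide to a nitrile.

In this account of the step, two bonds form, and both run between the partners: C3-N4 joins the carbon of the nitrile oxide to the nitrile nitrogen, and O1-C6 joins the terminal oxygen to the nitrile carbon. Neither partner loses an atom, and every atom of both reappears in the product `CC(=O)[c:3]1[n:2][o:1][c:6](C(=O)N(C)C)[n:4]1`. The ring of that product runs from C3 to N2, to O1, to C6, to N4 and back to C3. The two triple bonds of the reactants, C3-N2 and N4-C6, become bonds of this ring, and the product as drawn has no triple bond. The formal charges on N2 and O1 are also gone from the drawing of the product. The acetyl group stays on C3 and the dimethylamide group stays on C6, so both substituents end up on ring carbons, and N4 stands between those two carbons. The drawing settles the connectivity alone, and it gives no distance and no energy along the path. At the saddle point the reacting atoms O1, N2, C3, N4 and C6 form a ring of five atoms, closed by the two forming bonds.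

How far a bond has come means the share that it has made of its change in Wiberg bond order between the path's two ends; energies are electronic, at B3LYP-D3(BJ)/def2-SVP, in the gas phase, counted from the complex of the two partners. The barrier comes to 16.1 kcal/mol, the reaction energy to -41.5 kcal/mol. The saddle point has C3-N4 at 1.96 Å (bond order 0.36) and O1-C6 at 2.32 Å (bond order 0.18). There the two forming bonds have come 23% of their way on the mean; in its class, 59 steps computed alike, the median is 21% and eight of ten lie between 19% and 23%: this step lies at the upper edge of that span, within a point of its end. These steps split at their median reaction energy, -52.5 kcal/mol: the more downhill half has its saddle points at a median of 20%, the other half at 22%: in this class the bonds have come less far at the saddle points of the more downhill steps; this step is of the less downhill half. Three classes, computed alike and ordered by their median reaction energies, each with that median and, behind it, the median of how far the bonds have come at its saddle points: this step's class, 59 steps: -52.5 kcal/mol, 21%; a 1,3-shift of boron from carbon to oxygen in an alpha-boryl ketone, 59 steps: -13.4 kcal/mol, 52%; an ester pyrolysis (syn elimination of an acid from a carboxylic or carbonic ester), 208 steps: +8.8 kcal/mol, 53%. In this step's class the bonds have come within 2 points of the class's median in eight of ten or more of the steps: so much to allow for on a next step of the class; less far the more downhill that next step is.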